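In `CC(C)C/[CH:9]=[CH:1]/[CH2:3][SiH:8](C)C>>CC(C)C[C@H:9]([CH:1]=[CH2:3])[SiH:8](C)C`, Si8-C9 forms and Si8-C3 breaks. C3-C1 rises to a double bond and C1-C9 drops to a single bond. The silicon atom Si8 moves from one end of the three-carbon chain, C3, to the other end, C9.

The second reaction starts from `CO/[CH:9]=[CH:1]/[CH2:3][SiH:8](C)C` and ends at `[CH2:3]=[CH:1][C@H:9](OC)[SiH:8](C)C`. One group is changed: the isobutyl group on C9 gives way to a methoxy group. C9 is the very atom that gains the bond to Si8. How high is the barrier with each group, and what becomes of the two bonds at silicon?

The barrier comes first. The level is ωB97M-V/def2-TZVP//B3LYP-D3(BJ)/def2-SVP in the gas phase and the energies are given in electronic energy, unless something else is named; a barrier is counted from the reactant at its lowest located minimum. With the change of group on C9, from the isobutyl member to the methoxy member the barrier in electronic energy above the reactant at its lowest located minimum at ωB97M-V/def2-TZVP//B3LYP-D3(BJ)/def2-SVP in the gas phase goes up by 6.6 kcal/mol, from 48.9 kcal/mol to 55.5 kcal/mol.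

What does the transition state look like at the carbon that carries the changed group? The bond to ask about is the new one from Si8 to C9. Si8-C9 at the transition state of the isobutyl member, 2.36 Å, is longer than that bond at the transition state of the methoxy member, 2.32 Å.

And at the other end of the chain, where the silicon atom is leaving C3? Si8-C3 at the transition state of the isobutyl member, 2.35 Å, is shorter than that bond at the transition state of the methoxy member, 2.40 Å.

How do the two lengths stand within each member? Si8-C9 at the transition state of the isobutyl member, 2.36 Å, and Si8-C3, 2.35 Å, are about the same, while Si8-C3 at the transition state of the methoxy member, 2.40 Å, is longer than Si8-C9, 2.32 Å.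

How far has each bond come? The bond orders are of Wiberg's kind, in the IAO basis, at B3LYP-D3(BJ)/def2-SVP. Si8-C3 is further along than Si8-C9 at the transition state of the isobutyl member, and at the transition state of the methoxy member, Si8-C9 is less advanced than Si8-C3. The two members are about the same in the share of its change in bond order that Si8-C9 has made and the share of its change in bond order that Si8-C3 has made, all at the transition state. As for its place on the path, the transition state is central in both members.

Where does the step end? Both products carry Si8 on C9, next to a new terminal double bond. The reaction energy in electronic energy between the separate, relaxed molecules of the two sides at ωB97M-V/def2-TZVP//B3LYP-D3(BJ)/def2-SVP in the gas phase for the methoxy member, 7.4 kcal/mol, is higher than that for the isobutyl member, 2.6 kcal/mol.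

One question remains: how do the two barriers stand at the level used for the geometries? The barrier in electronic energy above the reactant at its lowest located minimum at B3LYP-D3(BJ)/def2-SVP in the gas phase for the isobutyl member, 51.3 kcal/mol, is lower than that for the methoxy member, 57.5 kcal/mol.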